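At the reactant end of the path, with every bond still as drawn, the step reads `F[CH2:6][C:9][Cl:4]>>F/[CH:6]=[CH:9]\[Cl:4]`. The step drawn here, read from left to right, is a 1,2-shift of hydrogen in a singlet carbene. I read this scheme as I read any other, by counting what sits on each carbon on the left and then on the right.

On the left stands a molecule with two carbons. C9 is the carbene carbon: it has two neighbours, C6 and Cl4, and carries no hydrogen. C6 has four neighbours: C9, a fluorine, H6 and a second hydrogen with no label. That second hydrogen stays on C6 throughout the step, and so does the fluorine.

On the right stands an alkene built from the same atoms. C6 holds the fluorine and the unnamed hydrogen, C9 holds Cl4 and the former H6, and the two carbons share a double bond. As drawn, the fluorine and Cl4 stand on the same side of that double bond. One molecule goes in and one comes out, so the formula stays the same and nothing has to be added or taken away.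

Now the bonds that the drawing asks for. H6-C9 forms. H6-C6 breaks. H6 thus travels from one carbon to its neighbour, and C6 stays joined to C9 while it does. C6-C9 rises to a double bond. C9-Cl4 is drawn as a single bond on both sides of the arrow.

Next, what the reacting atoms bear. The atom on the move is a bare hydrogen. The carbon it leaves, C6, bears a fluorine directly, and the carbon it reaches, C9, bears a chlorine directly. Each reacting carbon therefore carries one halogen, on the left and on the right alike. The hydrogen count is just as simple: C6 goes from two hydrogens to one, and C9 goes from none to one. There are no further carbons and no ring anywhere in the structures.

How far along the path have these bonds come at the saddle point, and where does that place this step among others of its class?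

A bond's progress is the share made of its change in Wiberg bond order from end to end of the path; the energies, electronic, in the gas phase, at B3LYP-D3(BJ)/def2-SVP, count from the minimum at the reactant end of the path. The step has a barrier of 8.7 kcal/mol and a reaction energy of -59.1 kcal/mol. The saddle point has H6-C9 at 1.41 Å (bond order 0.37) and H6-C6 at 1.27 Å (bond order 0.53). 39%: so far, on the mean, the two forming and breaking bonds have come at the saddle point; over 74 steps of the class, computed alike, the median is 48%, and the middle eight tenths run from 38% to 52%: this step lies at the lower edge of that span, within a point of its end. Halved at the median of their reaction energies, -53.6 kcal/mol, these steps show a median of 44% at the saddle points of the more downhill half and of 51% in the other half: in this class the bonds have come less far at the saddle points of the more downhill steps; this step is of the more downhill half. The 116 classes computed alike, cut in three by their median reaction energies: in the most downhill third (-107.7 kcal/mol to -31.9 kcal/mol) the classes' saddle points lie at a median of 27%, in the middle third at 40%, in the third at the uphill end (-6.0 kcal/mol to +37.8 kcal/mol) at 51%; this step's class, at -53.6 kcal/mol, is of the first third; for related steps textbooks know this direction, the more downhill the earlier the saddle point, as the Hammond postulate. A next step of this step's class has 10 points to allow for around the class's median: eight of ten or more of its steps keep within that; less far the more downhill that next step is.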